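Which bonds change in `[C-:8]#[O+:9].CC(C)[C:3](=O)[NH2:4]>>CC(C)[C:3](=O)[C:8](=[O:9])[NH2:4]`, and what margin does the barrier of this step leave for a further step of its class? C3-C8 and C8-N4 have to be made, and C3-N4 has to be broken. The bonds that change in this step: a carbon-carbon bond forms, a carbon-nitrogen bond forms, a carbon-nitrogen bond breaks and a carbon-oxygen triple bond becomes a double bond; the members of its class, steps that start from two molecules, drawn from a public data set and recomputed here, share this pattern. In the steps of one class the same bonds change and the same ones share an atom; the members have at most 10 non-hydrogen atoms. One molecule, `[C-:8]#[O+:9]`, is carbon monoxide: C8 and O9 are joined by a triple bond, with a formal negative charge on C8 and a formal positive charge on O9. The other, `CC(C)[C:3]([NH2:4])=O`, is isobutyramide, a primary amide. C3 is its carbonyl carbon and bears the doubly bonded oxygen, an isopropyl group and N4. N4 is the amide nitrogen and carries two hydrogens. Both new bonds end on C8, the carbon of carbon monoxide, and C8-O9 drops to a double bond. At the saddle point three of the four labelled atoms form a ring, and the remaining labelled atom lies outside it. The product, `CC(C)[C:3](=O)[C:8]([NH2:4])=[O:9]`, is an alpha-ketoamide with two carbonyl carbons joined to each other: C3 now bears C8 where it bore N4, and C8, free of formal charge, bears C3, N4 and O9. In this class two molecules meet at the saddle point; its barriers here are measured from the separated molecules, at B3LYP-D3(BJ)/def2-SVP, on that level's own geometries and harmonic frequencies, each gas ideal at 1 atm, 298.15 K. To reach a free energy of activation the electronic barrier is corrected for zero-point energy, for thermal enthalpy and, through minus the temperature times its change, for entropy. This step's barrier is 55.5 kcal/mol in electronic energy and 67.0 kcal/mol in free energy: a correction of +11.5 kcal/mol. Taken alone the entropy term amounts to +12.4 kcal/mol; joining two freely moving molecules into one unit at the saddle point trades translation and rotation for vibration. Counted over 66 of the class's steps, the correction has a median of +10.5 kcal/mol; the middle four fifths reach from +9.5 kcal/mol to +11.4 kcal/mol; the step told here lies over that range. Adding 10.5 kcal/mol to the electronic barrier of each of these steps gave the one in free energy to within 1.0 kcal/mol in at least four cases in five: the margin to keep. Applied here the rule yields 66.0 kcal/mol, the calculation 67.0 kcal/mol; that leaves 1.0 kcal/mol, which is inside the margin; the margin is the greater distance from the median to an end of the range, so a step past the end nearer the median may still fall inside it.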